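I begin with the ring in which the bonds change. At the saddle point of `FC(F)(F)[C@H:4]([C@H:5](F)[CH:1]=[CH2:2])[CH:7]=[CH2:6]>>FC(F)(F)/[CH:4]=[CH:7]/[CH2:6][CH2:2]/[CH:1]=[CH:5]\F` it has six atoms: C1, C2, C6, C7, C4 and C5. Its shape is a chair.

As drawn, from left to right, this step is a Cope rearrangement.

I read the drawing now. C2-C6 forms and C5-C4 breaks. C1-C5 rises to a double bond. C4-C7 rises to a double bond too. C2-C1 drops to a single bond, and so does C7-C6. C4 carries the trifluoromethyl group. C5 carries the fluorine. In the product each of these two atoms belongs to a double bond.

That settles the structures, so I turn to the geometries. The saddle point and the minima on both sides were optimised at B3LYP-D3(BJ)/def2-SVP. Every other level is a single point on those geometries. I have three questions. How high is the barrier at each level? What is the reaction energy at each level? How far does each single-point barrier stand from the barrier at the geometry's own level?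

Unless the sentence names something else, read every energy as electronic energy at B3LYP-D3(BJ)/def2-SVP in the gas phase and every barrier as measured from the reactant at its lowest located minimum.

I take the barriers now. My reference is a barrier of 31.4 kcal/mol above the reactant at its lowest located minimum, in electronic energy at B3LYP-D3(BJ)/def2-SVP in the gas phase. The first single point brings a barrier of 33.7 kcal/mol above the reactant at its lowest located minimum, in electronic energy at B3LYP/def2-SVP//B3LYP-D3(BJ)/def2-SVP in the gas phase. I turn to the basis sets and write down a barrier of 30.6 kcal/mol above the reactant at its lowest located minimum, in electronic energy at B3LYP-D3(BJ)/6-31G(d)//B3LYP-D3(BJ)/def2-SVP in the gas phase. The next entry is a barrier of 31.4 kcal/mol above the reactant at its lowest located minimum, in electronic energy at B3LYP-D3(BJ)/def2-TZVP//B3LYP-D3(BJ)/def2-SVP in the gas phase. That leaves a barrier of 37.4 kcal/mol above the reactant at its lowest located minimum, in electronic energy at ωB97X-D/6-311+G(d,p)//B3LYP-D3(BJ)/def2-SVP in the gas phase.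

Now the reaction energies, in the same order. My reference here is a reaction energy of -2.0 kcal/mol between the reactant and the product, each at its lowest located minimum, in electronic energy at B3LYP-D3(BJ)/def2-SVP in the gas phase. The first single point brings a reaction energy of -2.6 kcal/mol between the reactant and the product, each at its lowest located minimum, in electronic energy at B3LYP/def2-SVP//B3LYP-D3(BJ)/def2-SVP in the gas phase. Then I write down a reaction energy of -2.0 kcal/mol between the reactant and the product, each at its lowest located minimum, in electronic energy at B3LYP-D3(BJ)/6-31G(d)//B3LYP-D3(BJ)/def2-SVP in the gas phase. The next entry is a reaction energy of -3.1 kcal/mol between the reactant and the product, each at its lowest located minimum, in electronic energy at B3LYP-D3(BJ)/def2-TZVP//B3LYP-D3(BJ)/def2-SVP in the gas phase. That leaves a reaction energy of -2.8 kcal/mol between the reactant and the product, each at its lowest located minimum, in electronic energy at ωB97X-D/6-311+G(d,p)//B3LYP-D3(BJ)/def2-SVP in the gas phase.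

Last come the shifts of the barrier, level by level. I start with the first single point: in electronic energy in the gas phase, the change from B3LYP-D3(BJ)/def2-SVP to B3LYP/def2-SVP//B3LYP-D3(BJ)/def2-SVP raises the barrier, counted from the reactant at its lowest located minimum, by 2.3 kcal/mol. For the first basis set, in electronic energy in the gas phase, the change from B3LYP-D3(BJ)/def2-SVP to B3LYP-D3(BJ)/6-31G(d)//B3LYP-D3(BJ)/def2-SVP moves the barrier, counted from the reactant at its lowest located minimum, by 0.8 kcal/mol: the two values count as about the same. For the second basis set, in electronic energy in the gas phase, the change from B3LYP-D3(BJ)/def2-SVP to B3LYP-D3(BJ)/def2-TZVP//B3LYP-D3(BJ)/def2-SVP moves the barrier, counted from the reactant at its lowest located minimum, by 0.0 kcal/mol: the two values count as about the same. One single point remains: in electronic energy in the gas phase, the change from B3LYP-D3(BJ)/def2-SVP to ωB97X-D/6-311+G(d,p)//B3LYP-D3(BJ)/def2-SVP raises the barrier, counted from the reactant at its lowest located minimum, by 6.0 kcal/mol.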